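What happens to the bonds in `C[N:1]([N:5]=[CH2:3])[CH:4]=O>>C[N-:1][N+:5]([CH:4]=O)=[CH2:3]`, and how high is the barrier of this step?

The two bonds to deal with are these: C4-N5 has to be made and N1-C4 has to be broken. This step is classed by the bonds that change in it: a carbon-nitrogen bond forms and a carbon-nitrogen bond breaks; the other members are steps that start from one molecule, taken from two public data sets and computed anew, that share this pattern. The class takes in which changing bonds share an atom and leaves out all else in a structure; in size the members go up to 9 non-hydrogen atoms.

Take the reactant first. It is an open chain built on two bonded nitrogens, with no formal charge on any atom. N1 has three neighbours: the carbon of a methyl group, the formyl carbon C4, and N5. N5, the second nitrogen, has a double bond to the methylene end C3, which makes this end of the molecule a hydrazone of formaldehyde. C4 bears one hydrogen and a double bond to oxygen. It is the atom shared by the two changing bonds: C4 is attached to N1 in the reactant and to N5 in the product. N1 and N5 are neighbours, so the formyl group ends up one atom along the same chain, within the one molecule. What is new in the product is the C4-N5 bond: N5 now has three neighbours, C3, C4 and N1, and bears a formal positive charge, while N1, with its methyl group and N5 attached, bears a formal negative charge.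

The two barriers told here count from the minimum at the reactant end of the path; in this class one molecule passes through the saddle point; all at B3LYP-D3(BJ)/def2-SVP in the gas phase, the geometries and harmonic frequencies too. Zero-point energy is what a molecule's vibrations keep at absolute zero; a barrier takes in its change from starting point to saddle point. This step's barrier goes from 55.0 kcal/mol in electronic energy to 53.0 kcal/mol with zero-point energy: by -2.0 kcal/mol. 49 of this class's steps give a median correction of -2.2 kcal/mol; their middle four fifths span -3.1 kcal/mol to -1.4 kcal/mol; the step told here lies inside that range. The rule to carry over: electronic barrier less 2.2 kcal/mol gives the barrier with zero-point energy, within 0.9 kcal/mol for at least four in five counted steps. For this step the median correction gives 52.8 kcal/mol, the computed barrier 53.0 kcal/mol: a gap of 0.2 kcal/mol, inside the margin.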